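In the dipole `[CH2:7]=[N+:2](C)[N-:6]C(=O)OC` a methyl carbamate group sits on N6, a methyl group sits on N2, and C7 is a bare methylene end. Two alkenes are set against it, `[CH2:8]=[CH:9]C1CC1` and `[CH2:8]=[CH:9]NC(C)=O`. Each has a methylene end, C8, and a carbon, C9, that bears one group: cyclopropyl in the first, acetamido in the second. The cyclopropyl member runs as `COC(=O)[N-:6][N+:2](C)=[CH2:7].C1CC1[CH:9]=[CH2:8]>>COC(=O)[N:6]1[N:2](C)[CH2:7][CH2:8][C@H:9]1C1CC1`, and the acetamido member runs in the same way. C7-C8 forms and N6-C9 forms in this step. The product `COC(=O)[N:6]1[C@H:9](C2CC2)[CH2:8][CH2:7][N:2]1C` holds a five-membered ring. The group that varies stands on C9, an atom that gains a bond; C8, next to it, gains the other new bond. In the cyclopropyl member a ring carbon is bonded to C9, and in the acetamido member a nitrogen is.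

The forecaster reasoned that C7 would act as the electrophilic end and meet C8. It expected C9 to become electron-poor as that bond formed. A group able to push electron density through the double bond toward C8 should lower the barrier. The nitrogen on C9 in the acetamido member was expected to spread the charge that would gather there. The forecaster judged the cyclopropyl group a much weaker donor. It concluded that the acetamido member would have the lower barrier by a gap that it estimated.

Unless something else is named, barriers are counted from the separated molecules and given in electronic energy, in the gas phase, at ωB97M-V/def2-TZVP//B3LYP-D3(BJ)/def2-SVP. Each member's transition state is the exo one; the endo paths are not compared here. The blind forecast that the acetamido member would have the lower barrier holds: the barrier in electronic energy above the separated molecules at ωB97M-V/def2-TZVP//B3LYP-D3(BJ)/def2-SVP in the gas phase for the cyclopropyl member, 8.0 kcal/mol, is higher than that for the acetamido member, 5.2 kcal/mol. In the calculation, the barrier in electronic energy above the separated molecules at ωB97M-V/def2-TZVP//B3LYP-D3(BJ)/def2-SVP in the gas phase of the acetamido member lies 2.8 kcal/mol below that of the cyclopropyl member. For the size of that gap, the blind forecast of 3.0 kcal/mol for the gap by which the acetamido member would lie below the other, both barriers taken in electronic energy above the separated molecules at ωB97M-V/def2-TZVP//B3LYP-D3(BJ)/def2-SVP in the gas phase, came out 0.2 kcal/mol too large, which counts as a hit.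

What do the two transition states look like? By bond order is meant the Wiberg bond order in the IAO basis, by charge the IAO charge, at B3LYP-D3(BJ)/def2-SVP. The transition state is early in both members. The two members are about the same in the share of its change in bond order that C7-C8 has made, the share of its change in bond order that N6-C9 has made, the charge on C7 and the charge on N6, all at the transition state. The group that varies stands on C9, and the charge on that atom is the next thing to read: the charge on C9 at the transition state of the cyclopropyl member, -0.05 e, is more negative than that at the transition state of the acetamido member, 0.02 e. At the neighbouring alkene carbon, the charge on C8 at the transition state of the cyclopropyl member, -0.33 e, is more positive than that at the transition state of the acetamido member, -0.36 e.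

Now the end of the step, with the ring closed. The reaction energy in electronic energy between the separate, relaxed molecules of the two sides at ωB97M-V/def2-TZVP//B3LYP-D3(BJ)/def2-SVP in the gas phase for the cyclopropyl member, -52.7 kcal/mol, and that for the acetamido member, -52.2 kcal/mol, are about the same. For the geometries' own method, the barrier in electronic energy above the separated molecules at B3LYP-D3(BJ)/def2-SVP in the gas phase for the cyclopropyl member, 1.7 kcal/mol, is higher than that for the acetamido member, -1.1 kcal/mol.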